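Two bonds have to be made and one broken in `CCOC(C)(C)[C:9]#[CH:6].C[S:4][OH:5]>>CCOC(C)(C)/[CH:9]=[CH:6]/[S@@:4](C)=[O:5]`: C9-H5 and C6-S4 form, and O5-H5 breaks. H5 starts on O5 and ends on C9, the inner alkyne carbon, which carries the carbon bearing the ethoxy group and two methyl groups. S4 carries a methyl group and ends on C6, the terminal alkyne carbon. C9 and C6 are joined by a triple bond on the left and by a double bond on the right. Sulfur and oxygen stay joined, by a single bond as drawn on the left and by a double bond as drawn on the right. The step drawn here, read from left to right, is a syn addition of a sulfenic acid to an alkyne over five centres, giving the vinyl sulfoxide.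

The drawing settles which atoms are joined at the end, and it leaves the energy open. How high is the saddle point of this step, and how far does that figure differ from level to level? The saddle point and the minima on both sides were optimised at B3LYP-D3(BJ)/def2-SVP, and every other level named below is a single point on those geometries. Here the level is B3LYP-D3(BJ)/def2-SVP in the gas phase, energies are told in electronic energy and a barrier is measured from the separated molecules, save where something else is named. The step, starting from the alkyne and the sulfenic acid, meets a 6.9 kcal/mol barrier above the separated molecules, in electronic energy at B3LYP-D3(BJ)/def2-SVP in the gas phase.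

What do the single points give for this saddle point? The first keeps the basis set of the optimisation, and there the step has a 13.1 kcal/mol barrier above the separated molecules, in electronic energy at B3LYP/def2-SVP//B3LYP-D3(BJ)/def2-SVP in the gas phase. The second carries a different basis set and gives the step a 13.8 kcal/mol barrier above the separated molecules, in electronic energy at B3LYP/6-31G(d)//B3LYP-D3(BJ)/def2-SVP in the gas phase. Two other functionals come next, each with a third basis set. The first of this pair puts before the step a 16.0 kcal/mol barrier above the separated molecules, in electronic energy at M06-2X/6-311+G(d,p)//B3LYP-D3(BJ)/def2-SVP in the gas phase. The second of the pair brings a 15.8 kcal/mol barrier above the separated molecules, in electronic energy at ωB97X-D/6-311+G(d,p)//B3LYP-D3(BJ)/def2-SVP in the gas phase.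

What about the two ends of the step, the separated reactants and the vinyl sulfoxide? At the level of the optimisation the step carries a reaction energy that comes to -27.4 kcal/mol between the separate, relaxed molecules of the two sides, in electronic energy at B3LYP-D3(BJ)/def2-SVP in the gas phase. The first single point gives a reaction energy that comes to -20.7 kcal/mol between the separate, relaxed molecules of the two sides, in electronic energy at B3LYP/def2-SVP//B3LYP-D3(BJ)/def2-SVP in the gas phase. For the second, the calculation has a reaction energy that comes to -25.6 kcal/mol between the separate, relaxed molecules of the two sides, in electronic energy at B3LYP/6-31G(d)//B3LYP-D3(BJ)/def2-SVP in the gas phase. The third brings a reaction energy that comes to -21.6 kcal/mol between the separate, relaxed molecules of the two sides, in electronic energy at M06-2X/6-311+G(d,p)//B3LYP-D3(BJ)/def2-SVP in the gas phase. The fourth closes the series with a reaction energy that comes to -25.1 kcal/mol between the separate, relaxed molecules of the two sides, in electronic energy at ωB97X-D/6-311+G(d,p)//B3LYP-D3(BJ)/def2-SVP in the gas phase.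

One question remains for the saddle point: how large is the shift of each single point against the level of the optimisation? Taking the levels in the order used so far, set against B3LYP-D3(BJ)/def2-SVP, B3LYP/def2-SVP//B3LYP-D3(BJ)/def2-SVP raises the barrier, counted from the separated molecules, by 6.2 kcal/mol; both barriers are in electronic energy in the gas phase. For the second single point, set against B3LYP-D3(BJ)/def2-SVP, B3LYP/6-31G(d)//B3LYP-D3(BJ)/def2-SVP raises the barrier, counted from the separated molecules, by 6.9 kcal/mol; both barriers are in electronic energy in the gas phase. With the third, set against B3LYP-D3(BJ)/def2-SVP, M06-2X/6-311+G(d,p)//B3LYP-D3(BJ)/def2-SVP raises the barrier, counted from the separated molecules, by 9.1 kcal/mol; both barriers are in electronic energy in the gas phase. And for the fourth, set against B3LYP-D3(BJ)/def2-SVP, ωB97X-D/6-311+G(d,p)//B3LYP-D3(BJ)/def2-SVP raises the barrier, counted from the separated molecules, by 8.9 kcal/mol; both barriers are in electronic energy in the gas phase. Outside that comparison, ωB97M-V/def2-TZVP, which benchmarks usually find more accurate, gives this step a barrier of 13.0 kcal/mol and a reaction energy of -32.3 kcal/mol on the same geometries.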